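`O=[C:2]([N:1]=[N+:9]=[N-:7])[c:3]1cccc(F)c1>>[N:7]#[N:9].O=[C:2]=[N:1][c:3]1cccc(F)c1`

`O=[C:2]([N:1]=[N+:9]=[N-:7])[c:3]1ccncc1>>[N:7]#[N:9].O=[C:2]=[N:1][c:3]1ccncc1`

The pair shown is made of two reactions of a single class: each time, from left to right as drawn, a Curtius rearrangement.

The single change between the two structures is the ring on C2: the 3-fluorophenyl member carries a benzene ring with a fluorine substituent, the 4-pyridyl member a pyridine ring. On the left-hand side of each reaction stands one molecule, an acyl azide, in which C2 is bonded to the ring atom C3 and to N1, the end of the chain N1, N9, N7. On the right-hand side stand two molecules: dinitrogen, made of N7 and N9, and an isocyanate, in which N1 bears the ring through C3. In both reactions the right-hand side has the C3-N1 bond, which the left-hand side lacks, and C3-C2 and N1-N9 are gone. C2-N1 rises to a double bond, and N9-N7, double on the left, is triple on the right. The ring stands on C2 on the left-hand side and on N1 on the right-hand side, each an atom whose bonds change, and its own atom C3 is one too. The atoms that tell the two rings apart are further off: in the 3-fluorophenyl member the fluorine stands on a ring carbon separated from C3 by one ring carbon, and in the 4-pyridyl member the ring nitrogen is separated from C3 by two ring carbons on either path around the ring.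

Right-hand side less left-hand side, taken between the separate, relaxed molecules of the two sides: that is either member's reaction energy; structures are not part of the comparison: reactants and products are those of B3LYP-D3(BJ)/def2-SVP, and so are the harmonic frequencies; lower means further towards the negative; at 1.0 kcal/mol or less apart, two reaction energies are too close to call; neither the level nor the medium changes: each number is a reaction energy at B3LYP-D3(BJ)/def2-SVP in the gas phase; in the free energies the temperature is 298.15 K and each molecule is an ideal gas at 1 atm; one molecule ends as two in both reactions: translation and rotation are gained at the cost of vibration, a gain of entropy that the free energy counts and the electronic energy does not.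

In electronic energy the 3-fluorophenyl member shows a reaction energy of -44.2 kcal/mol, the 4-pyridyl member one of -46.0 kcal/mol; the 4-pyridyl member's reaction energy is the lower of the two, by 1.8 kcal/mol.

In free energy, -57.2 kcal/mol is computed as the reaction energy of the 3-fluorophenyl member, -58.7 kcal/mol as that of the 4-pyridyl member; the difference comes to 1.5 kcal/mol, and the lower value belongs to the 4-pyridyl member.

The difference, the 4-pyridyl member's reaction energy less the 3-fluorophenyl member's, is itself a reaction energy: that of a formal exchange, the 4-pyridyl member's reaction run forwards and the 3-fluorophenyl member's run backwards.

The shifts from electronic energy to free energy are -13.0 kcal/mol (the 3-fluorophenyl member) and -12.7 kcal/mol (the 4-pyridyl member); the difference between the two changes by 0.3 kcal/mol, from -1.8 kcal/mol to -1.5 kcal/mol.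

The count for this class covers 297 pairs built from 203 reactions: the median sizes are 12.7 kcal/mol for the shift of a reaction energy and 0.4 kcal/mol for the change of a difference; in eight pairs out of ten the change stays at 0.8 kcal/mol or less; ranking is possible in electronic energy for 148 pairs: in free energy the ranking comes out the same in 126, opposite in none, too close to call in 22; the pairs counted for the class include this pair.

For one more pair from the class, the difference in free energy can be put equal to the one in electronic energy, a rule that is off by 0.8 kcal/mol or less eight times out of ten; the ranking is kept in 126 of 148 ranked pairs; single reaction energies are shifted at least twice as much, 12.7 kcal/mol against 0.4 kcal/mol in the median; what is measured is the change of the kind of energy, not the error of the harmonic treatment.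

For this pair the rule is off by 0.3 kcal/mol, a miss within the 0.8 kcal/mol that covers eight pairs in ten; in electronic energy as in free energy, the lower reaction energy belongs to the 4-pyridyl member.

How often such an estimate holds was counted on some computed cases of the class; for further cases it may hold less often.

The electronic reaction energies are better taken from ωB97M-V/def2-TZVP, which on the same geometries gives -53.3 kcal/mol for the 3-fluorophenyl member and -54.9 kcal/mol for the 4-pyridyl member.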